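What happens in `C[C:2](/[CH:9]=[C:8](/c1ccoc1)[CH:4]=[CH2:7])=[C:6]=O>>C[C:2]1=[CH:9][C:8](c2ccoc2)=[CH:4][CH2:7][C:6]1=O`, how does its barrier differ between two kinds of calculation, and what can I carry over to a next step of its class?

The one bond that has to be made is C6-C7, and none has to be broken. As drawn, from left to right, this step is a six-electron ring closure of a dienylketene to a cyclohexa-2,4-dienone.

Let us read the reactant along its chain. C6 carries the oxygen of the ketene and is doubly bonded to C2, which bears a methyl group. C2 is singly bonded to C9, a carbon with one hydrogen, and C9-C8 is a double bond. C8 bears a furan ring, attached through a ring carbon that is not bonded to the ring oxygen. C8 is singly bonded to C4, and C4-C7 is a double bond ending in a terminal methylene carbon, C7.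

C6-C2 drops to a single bond, and so do C9-C8 and C4-C7. C2-C9 and C8-C4 each rise to a double bond. The new bond C6-C7 closes the ring of the product, in which C6 is a ring carbonyl carbon and C7 a ring methylene carbon.

On geometries from B3LYP-D3(BJ)/def2-SVP throughout: electronic energies in the gas phase, with barriers from the minimum at the reactant end of the path. From B3LYP-D3(BJ)/def2-SVP to ωB97M-V/def2-TZVP this step's barrier goes from 6.5 kcal/mol to 10.1 kcal/mol: by +3.6 kcal/mol. Its class, 62 steps computed alike, has a median of +3.7 kcal/mol for that change, with eight of ten from +3.3 kcal/mol to +3.9 kcal/mol: this step lies inside that span. What carries over to a next step computed alike is the barrier at B3LYP-D3(BJ)/def2-SVP plus the class's median, with an allowance of 0.4 kcal/mol, as an estimate of the barrier at ωB97M-V/def2-TZVP: the sum lay that near in eight of ten or more of the steps counted. Left as it stands, this step's 6.5 kcal/mol at B3LYP-D3(BJ)/def2-SVP lies 3.6 kcal/mol from its barrier at ωB97M-V/def2-TZVP; the class's median added gives a sum of 10.2 kcal/mol, 0.1 kcal/mol away: within the allowance. This step is not among the 62 steps counted.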